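`O=[C:7]([CH:1]=[N+:8]=[N-:9])[CH2:5]Cc1cccc(C(F)(F)F)c1`

Question: in the step below, which bonds between which labelled atoms are new on the product side, and which are gone?

The diazo group, N8 and N9, sits on C1; the carbonyl carbon C7 is bonded to C1, and the methylene carbon C5 is bonded to C7: `O=[C:7]([CH:1]=[N+:8]=[N-:9])[CH2:5]Cc1cccc(C(F)(F)F)c1>>[N:9]#[N:8].O=[C:7]=[CH:1][CH2:5]Cc1cccc(C(F)(F)F)c1`.

As drawn, from left to right, this step is a Wolff rearrangement.

The reactant side holds one molecule, `[N-:9]=[N+:8]=[CH:1][C:7](=O)[CH2:5]Cc1cccc(C(F)(F)F)c1`, a diazo ketone. Its C5 carries a second methylene carbon, and that carbon carries a benzene ring with a trifluoromethyl group in the meta position. In the diazo group N8 bears a formal positive charge and N9 a formal negative charge. C1 has one hydrogen, and C5 has two.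

The product side holds two molecules. One is dinitrogen, `[N:9]#[N:8]`, made of N8 and N9 and free of formal charges. The other is a ketene, `O=[C:7]=[CH:1][CH2:5]Cc1cccc(C(F)(F)F)c1`, in which C7 has two neighbours, the oxygen and C1.

One bond forms and two break. C5-C1 is the new bond, and it joins the methylene carbon to the carbon that held the diazo group. C5-C7 breaks, which takes the methylene carbon off the carbonyl carbon. C1-N8 breaks, which separates the diazo nitrogens from the carbon skeleton. C7-C1, a single bond in the reactant, rises to a double bond in the ketene. N8-N9, drawn double in the reactant, rises to a triple bond in dinitrogen.

A single level serves throughout, B3LYP-D3(BJ)/def2-SVP in the gas phase, for geometries and harmonic frequencies too; each reaction energy is the difference between the separate, relaxed molecules of the two sides: what the product side has, less what the reactant side has; the class is one in which one molecule becomes two.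

In electronic energy the reaction energy is -20.7 kcal/mol, with zero-point energy -23.5 kcal/mol: this step's correction comes to -2.8 kcal/mol.

The correction is a change in zero-point energy, the energy that every vibration keeps even at absolute zero: where one molecule splits, some of its vibrations turn into translation and rotation of the two parts, which takes from the product side's zero-point energy.

Over all 8,144 computed steps in which one molecule becomes two, whatever their class, none larger than 24 non-hydrogen atoms, around a median of -3.8 kcal/mol, four in five of the corrections lie from -5.0 kcal/mol to -2.4 kcal/mol; without a class to go by, the estimate is the electronic reaction energy less 3.8 kcal/mol, give or take 1.4 kcal/mol.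

The 110 steps counted for this class have their median correction at -2.9 kcal/mol, and four in five of the corrections lie between -3.0 kcal/mol and -2.7 kcal/mol; the step told here stands inside that range.

Knowing the class sharpens the estimate: take 2.9 kcal/mol off the electronic reaction energy of a further step to reach the one with zero-point energy, margin 0.2 kcal/mol, that range's farthest reach from its median; a margin here is on the correction alone, not on the reaction energy's own accuracy.

For this step the count of molecules alone leads to -24.5 kcal/mol, the calculation to -23.5 kcal/mol: a gap of 1.0 kcal/mol, inside the count's margin of 1.4 kcal/mol.

The class's rule, worked likewise: -20.7 kcal/mol less 2.9 kcal/mol gives -23.6 kcal/mol, 0.1 kcal/mol from the computed -23.5 kcal/mol, inside the class's margin of 0.2 kcal/mol; the nearer estimate is the class's. B3LYP-D3(BJ)/def2-SVP puts this step's electronic reaction energy too high: on the same geometries ωB97M-V/def2-TZVP gives -31.7 kcal/mol.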